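`C/[N:3]=[CH:7]/C.C[NH:4][CH2:2]C`

The ring in which the bonds change at the saddle point has four atoms, N3, C7, N4 and C2, and the reaction as drawn labels each of them: `C/[N:3]=[CH:7]/C.C[NH:4][CH2:2]C>>C[N:3]([C@H:7](C)[NH:4]C)[CH2:2]C`. The class of this step gathers steps that start from two molecules, drawn from a public data set and recomputed at one level, in each of which, as here, two carbon-nitrogen bonds form, a carbon-nitrogen bond breaks and a carbon-nitrogen double bond becomes a single bond. Membership goes by the changing bonds and by which of them share an atom, not by what else the molecules bear; the largest member has 10 non-hydrogen atoms.

Of the two molecules, `C/[CH:7]=[N:3]/C` is an imine, with its two methyl groups trans across the double bond as drawn. That double bond joins N3 to C7. N3 carries a methyl group, and C7 carries a methyl group and one hydrogen. The other molecule, `C[CH2:2][NH:4]C`, is a secondary amine. Its nitrogen, N4, carries a methyl group, one hydrogen and an ethyl group, and C2 is the methylene end of that ethyl group.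

The amine nitrogen attaches to the imine carbon: N4-C7 forms. C2-N4 breaks, and the methylene end binds to the imine nitrogen: C2-N3 forms. C7-N3 drops to a single bond. In the product, `C[CH2:2][N:3](C)[C@H:7](C)[NH:4]C`, N3 is a tertiary amine nitrogen bearing a methyl group, an ethyl group and C7. N4 bears a methyl group, one hydrogen and C7. C7 is a stereocentre, drawn in one configuration, and bears two nitrogens, a methyl group and one hydrogen.

B3LYP-D3(BJ)/def2-SVP for energies, geometries and harmonic frequencies alike, ideal gases at 298.15 K and 1 atm each; in this class two molecules meet at the saddle point, and barriers count from the separated molecules. The Gibbs free energy of activation is the electronic barrier plus the changes in zero-point energy and thermal enthalpy, plus the entropy term, which is minus the temperature times the change in entropy. In electronic energy the barrier is 67.0 kcal/mol, in free energy 79.3 kcal/mol: this step's correction comes to +12.3 kcal/mol. +12.6 kcal/mol is the entropy term by itself: where two molecules moved and turned freely, one unit does so at the saddle point, and the rest has become vibration. Among 102 steps of this class the correction runs from +12.0 kcal/mol to +15.1 kcal/mol in four cases of five, with +13.9 kcal/mol as its median; the step told here lies inside that range. On a further step of the class add 13.9 kcal/mol to the electronic barrier and keep a margin of 1.9 kcal/mol: that held in at least four of five counted steps. This step's own sum, 80.9 kcal/mol, misses the computed 79.3 kcal/mol by 1.6 kcal/mol: inside the margin.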